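The question is which bonds change in the step `C/C=C(\N)[C:6](O)([OH:2])[CH3:5]>>C/C=C(\N)[C:6](O)=[O:2].[CH4:5]` and what barrier the calculation gives for it. In the reactant `C/C=C(\N)[C:6]([CH3:5])(O)[OH:2]`, C6 carries four groups as drawn: the hydroxyl group of O2, whose hydrogen is H2; a second hydroxyl group, which bears no label; the methyl group of C5; and an alkene carbon with an amino group on it. The other carbon of that alkene bears a methyl group and a hydrogen. All three molecules of the step are neutral as drawn, and none holds a ring. Its class: steps of two public data sets, computed anew, in which bonds between the same elements form, break and change their order in the same pattern. Four atoms react: C6, C5, O2 and H2. Two bonds break, O2-H2 and C6-C5; one forms, C5-H2; and C6-O2 rises to a double bond. H2 passes from oxygen to carbon, and the carbon that takes it up is C5, which also parts from C6. At the saddle point the reacting atoms C6, O2, H2 and C5 form a ring of four atoms. The second hydroxyl group, the amino group and the alkene stand outside these changes: each is drawn alike on both sides of the arrow, with the alkene carbon still on C6. `C/C=C(\N)[C:6](=[O:2])O` is a carboxylic acid, in which C6 bears O2 as its carbonyl oxygen, the hydroxyl group and the alkene carbon. `[CH4:5]` is methane, in which C5 bears the former H2 and the three hydrogens of the former methyl group. On geometries from B3LYP-D3(BJ)/def2-SVP throughout: electronic energies in the gas phase, with barriers from the minimum at the reactant end of the path. Between M06-2X/def2-TZVP and ωB97M-V/def2-TZVP this step's barrier moves by -0.9 kcal/mol: from 76.0 kcal/mol to 75.1 kcal/mol. That move has a median of -0.3 kcal/mol in its class (194 steps computed alike) and runs from -1.2 kcal/mol to 0.0 kcal/mol in eight of ten: this step lies inside that span. Between M06-2X/def2-TZVP and ωB97M-V/def2-TZVP the class's median move is small, -0.3 kcal/mol: on a next step of this class computed alike it is the allowance that counts: 0.9 kcal/mol around the barrier at M06-2X/def2-TZVP with the median added, as in eight of ten or more of these steps. For this step too the sum came within the allowance: 75.7 kcal/mol, 0.6 kcal/mol from its barrier at ωB97M-V/def2-TZVP; with nothing added the two barriers lie 0.9 kcal/mol apart; this step is one of the 194 steps counted.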